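Bonds to make and break in `CO[B:3](OC)[CH2:5]/[CH:2]=[CH:1]/C(C)=O>>CO[B:3](OC)[C@@H:1](C(C)=O)[CH:2]=[CH2:5]`: B3-C1 forms and B3-C5 breaks. As drawn, from left to right, this step is a 1,3-borotropic shift of an allylboron compound. Reading the drawing: boron carries two methoxy groups and starts on the methylene end C5, while C1 carries the acetyl group and ends up holding boron too. In the same step C5-C2 rises to a double bond and C2-C1 drops to a single bond. No atom leaves and nothing joins, so there is one molecule on each side and the two are isomers. In the transition state between them, the acetyl carbonyl group is s-cis to the reacting C2-C1 double bond.

What is open: how high is the saddle point that carries boron across? When I write "the barrier" in these notes, which number do I mean, given that one saddle point can be quoted in several kinds of energy? And where does the step end, measured from its start?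

Conventions need pinning down before any number: unless something else is named, an energy here is an electronic energy at ωB97M-V/def2-TZVP on geometries from B3LYP-D3(BJ)/def2-SVP in the gas phase, and a barrier is counted from the reactant at its lowest located minimum. The bare number for this saddle point is a barrier in electronic energy above the reactant at its lowest located minimum at ωB97M-V/def2-TZVP//B3LYP-D3(BJ)/def2-SVP in the gas phase that comes to 36.4 kcal/mol.

Now through the kinds of energy, one correction at a time. Adding zero-point energy brings a barrier in electronic energy with zero-point energy above the reactant at its lowest located minimum at ωB97M-V/def2-TZVP//B3LYP-D3(BJ)/def2-SVP in the gas phase that comes to 35.5 kcal/mol. Enthalpy is next, with a barrier in enthalpy above the reactant at its lowest located minimum at ωB97M-V/def2-TZVP//B3LYP-D3(BJ)/def2-SVP in the gas phase that comes to 34.9 kcal/mol. The harmonic treatment of free energy gives a barrier in free energy (harmonic, 1 atm) above the reactant at its lowest located minimum at ωB97M-V/def2-TZVP//B3LYP-D3(BJ)/def2-SVP in the gas phase that comes to 37.9 kcal/mol. Swapping the treatment of the low modes yields a barrier in free energy (low modes after Grimme, 1 atm) above the reactant at its lowest located minimum at ωB97M-V/def2-TZVP//B3LYP-D3(BJ)/def2-SVP in the gas phase that comes to 36.7 kcal/mol.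

Two shifts go into these notes as well. Going from electronic energy to free energy (harmonic, 1 atm) at B3LYP-D3(BJ)/def2-SVP in the gas phase raises the barrier, counted from the reactant at its lowest located minimum, by 1.5 kcal/mol. Going from electronic energy to free energy (low modes after Grimme, 1 atm) at B3LYP-D3(BJ)/def2-SVP in the gas phase moves the barrier, counted from the reactant at its lowest located minimum, by 0.3 kcal/mol, which counts as about the same.

The last rung is the standard state. The standard state of a free energy for a dissolved substance is the reference concentration, fixed by convention, at which every species is taken to stand. On that reference, the harmonic treatment shows a barrier in free energy (harmonic, 1 M) above the reactant at its lowest located minimum at ωB97M-V/def2-TZVP//B3LYP-D3(BJ)/def2-SVP in the gas phase that comes to 37.9 kcal/mol. The low-mode treatment shows a barrier in free energy (low modes after Grimme, 1 M) above the reactant at its lowest located minimum at ωB97M-V/def2-TZVP//B3LYP-D3(BJ)/def2-SVP in the gas phase that comes to 36.7 kcal/mol.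

That leaves where the step leads. The step carries a 2.0 kcal/mol reaction energy in electronic energy between the minima at the two ends of the path at ωB97M-V/def2-TZVP//B3LYP-D3(BJ)/def2-SVP in the gas phase. The path also carries a 2.4 kcal/mol reaction energy in electronic energy between the minima at the two ends of the path at B3LYP-D3(BJ)/def2-SVP in the gas phase.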